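I begin with the drawing: `CCOC(=O)C1=C2C[N@@H+:2]([C@:6](Oc3ccccc3)(OC(C)(C)C)[O-:9])CCN2C(c2nccs2)=N[C@H]1c1ccc(F)cc1Br.c1cc[c:8](=[O:7])[nH:1]c1>>C(OC(=O)C1=C2N(C(c3sccn3)=N[C@H]1c1ccc(cc1Br)F)CC[N:2]([C@@:6]([OH:9])(OC(C)(C)C)Oc1ccccc1)C2)C.c1c[n:1][c:8](cc1)[OH:7]`. The forecaster reasoned that a direct hop of H2 from N2 to O9 would need an awkward small ring, and that the pyridone would bridge the gap. As drawn, the step is a proton relay via 2-pyridone that turns a zwitterionic tetrahedral adduct into the neutral one.

I read the drawing again. O9-H1 and H2-O7 form. N2-H2 and N1-H1 break. C6 carries N2 and O9, along with the phenoxy and tert-butoxy oxygens. N2 bears the positive formal charge. O9 bears the negative one. The pyridone gives up H1 and takes H2, so it leaves as the hydroxypyridine tautomer.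

Back to the forecaster. The forecaster argued that separated charges would be poorly stabilised in the gas phase. It reasoned that neutralising them should release a great deal of energy. The forecaster judged that the cost would lie in reorganising the ring of atoms and in the tautomeric penalty of the pyridone, and that the charge loss would more than offset both.

Now the lengths. The forecaster thought O9 would be by far the strongest base present. It expected H1 to sit mostly on O9 at the saddle point. The forming O9-H1 bond should then be only slightly stretched. The forecaster reasoned that O7 would be only a modest base until the loss of H1 gave it negative charge. It pictured that charged ring pulling H2 from N2. H2 should be in mid-transfer at the saddle point, with the forming H2-O7 bond clearly longer than a normal hydroxyl bond.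

I turn to the calculation now. The neural network potential OrbMol v2 produced both energies and geometries. Gas-phase electronic energy is meant, counted from the minimum at the start of the path; at the reactant end the molecules form one complex.

I take the energy of the whole step first. The step comes in at a -4.5 kcal/mol reaction energy, between the path's two minima, the products staying together as one complex. Now the height. The step needs a barrier of 4.9 kcal/mol. The blind forecast of 3.0 kcal/mol for the barrier lies 1.9 kcal/mol under the calculated value. Only one starting arrangement and conformer of the partners was followed.

I go on to the bonds that break. The calculation returns an N2-H2 length of 1.05 Å in the path's first minimum and N1-H1 at 1.05 Å at the start of the path. N2-H2 at the saddle, 1.13 Å, is shorter than N1-H1, 1.33 Å. Wiberg bond orders come from GFN2-xTB. That scale gives an N2-H2 bond order of 0.65 in the transition structure and an N1-H1 bond order of 0.38. The heavy atoms C6, O9, O7 and C8 carry numbers as well: a C6-O9 bond order of 1.13 and an O7-C8 bond order of 1.37.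

Next comes the new bond on O9. I note O9-H1 of length 0.99 Å in the path's last minimum. Against that stands O9-H1 at 1.17 Å at the saddle point. The forecast of 1.10 Å for O9-H1 is 0.07 Å shorter than the calculated value. The same bond carries an O9-H1 bond order of 0.49.

Then the new bond on O7. I read an H2-O7 bond order of 0.23. I note H2-O7 measuring 0.99 Å at the end of the path. Beside it stands H2-O7 at 1.42 Å at the saddle point. The guess of 1.35 Å for H2-O7 is 0.07 Å shorter than the calculated value. The potential aims to copy ωB97M-V in def2-TZVPD. A fit to DFT on like steps lowered the energy of the saddle point by three tenths of a kcal/mol. The electronic energies contain no zero-point energy, while a hydrogen moves in this step.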